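In `CC[C:5]1=[CH:6][CH:8]=[CH:1][C@@H:9]1[B:4](OC)OC>>CC[C@@:5]1([B:4](OC)OC)[CH:6]=[CH:8][CH:1]=[CH:9]1`, you have one bond to make, B4-C5, and one to break, B4-C9. The step drawn here, read from left to right, is a [1,5]-sigmatropic shift of a boryl group around a cyclopentadiene ring. What do you start from? A five-membered carbon ring, with C5, C6, C8, C1 and C9 in that order and double bonds at C5-C6 and C8-C1. C9 is the saturated ring carbon: it carries one hydrogen and the boryl group, whose boron B4 bears two methoxy groups. Its ring neighbour C5 carries an ethyl group and no hydrogen, and C6, C8 and C1 carry one hydrogen each. What happens to the ring bonds as B4 changes carbons? C5-C6 and C8-C1 each drop to a single bond; C9-C1 and C6-C8 each rise to a double bond. What is new in the product? C5 is now the saturated ring carbon, bearing the ethyl group and B4, and C9 bears its hydrogen alone. Barriers from the reactant at its lowest located minimum, in electronic energy, in the gas phase, on geometries optimised at B3LYP-D3(BJ)/def2-SVP. At M06-2X/def2-TZVP this step's barrier is 19.2 kcal/mol, at ωB97M-V/def2-TZVP 20.4 kcal/mol: a move by +1.2 kcal/mol. Among the 61 steps of its class computed alike the median move is +0.7 kcal/mol; between 0.0 kcal/mol and +1.3 kcal/mol lie eight of ten: this step lies inside that span. With the median of the class added, the barrier at M06-2X/def2-TZVP met the one at ωB97M-V/def2-TZVP within 0.7 kcal/mol in eight of ten or more of the counted steps; the same sum and allowance serve for a next step computed alike. This step's own barriers, 19.2 kcal/mol at M06-2X/def2-TZVP and 20.4 kcal/mol at ωB97M-V/def2-TZVP, differ by 1.2 kcal/mol; adding the median gives 19.9 kcal/mol and leaves 0.5 kcal/mol: within the allowance. None of the 61 steps counted is this step.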